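In `C(c1ccccc1)n1c2cc(OC)[c:8](cc2nc1SCC(N1CCOC1=O)=O)[Cl:2].c1c[c:1](ccc1F)[O-:7]>>c1c[c:1](ccc1F)[O:7][c:8]1c(cc2c(nc(n2Cc2ccccc2)SCC(=O)N2CCOC2=O)c1)OC.[Cl-:2]`, the new bond C8-O7 forms and C8-Cl2 breaks. What happens here is an attack by an anion on an aromatic carbon that carries a halogen. C8 belongs to the six-membered ring of the fused ring system; it bears the chlorine and stands next to the carbon with the methoxy group. O7 is the oxygen of the 4-fluorophenoxide, bonded to C1 and carrying the formal negative charge. In the product O7 bridges C8 and C1, and the chlorine appears as chloride, which carries the formal negative charge. The sulfur side chain and the benzyl group are drawn the same on both sides of the arrow.

How high is the barrier of this one step? Does that number shift with the kind of energy? Does it shift with the zero of the count? Every energy keeps to the setting: gas-phase electronic energy, with barriers measured from the separated molecules, unless said otherwise. Behind energies and geometries stands a neural network potential, OrbMol v2. The step has a barrier of 4.0 kcal/mol in electronic energy above the separated molecules. The barrier rests on one initial conformer.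

What happens to this number on going from electronic energy to free energy? The treatment of low modes after Grimme gives each vibration an entropy between that of a harmonic oscillator and that of a free rotor, closer to the rotor the softer the vibration, while zero-point energy and enthalpy stay harmonic. The step then shows a barrier of 19.5 kcal/mol in free energy (1 atm, 298 K, low modes treated after Grimme) above the separate molecules. Free energy instead of electronic energy raises the barrier from the separate molecules by 15.5 kcal/mol.

Does the count begin at the separate molecules, or at the two partners held as one pair? The second choice gives the step a barrier of 40.9 kcal/mol in electronic energy above the complex of the two partners. From the complex of the two partners the electronic barrier is 36.9 kcal/mol higher than from the separated molecules. In free energy this step has a barrier of 41.6 kcal/mol in free energy above the partners' complex.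

What remains is where the step leads. The reaction has a reaction energy of -11.5 kcal/mol in electronic energy from start to end of the path, where the products stay together as one complex (a count from the complex of the reactants, not from the isolated molecules). The potential stands in for ωB97M-V with def2-TZVPD. A shift fitted to DFT on related steps lowered the energy of the saddle point by three tenths of a kcal/mol.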